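`COC[N:4]=[N+:3]=[N-:2].C[C:6](C)=[CH:8]C1CC1`

Good, class, start with the ring of five atoms in which the bonds change: N4, N3 and N2 on one side, C8 and C6 on the other. Here is the reaction as drawn, with those atoms labelled: `COC[N:4]=[N+:3]=[N-:2].C[C:6](C)=[CH:8]C1CC1>>COC[N:4]1[N:3]=[N:2][C@H:8](C2CC2)[C:6]1(C)C`. The step drawn here, read from left to right, is a 1,3-dipolar cycloaddition of an azide to an alkene.

Take the two molecules in turn. In `COC[N:4]=[N+:3]=[N-:2]` you have a chain of three nitrogen atoms, and the end atom N4 carries a methoxymethyl group, while N2 at the other end of the chain carries no group at all. In `C[C:6](C)=[CH:8]C1CC1` the double bond joins C6 to C8; C6 bears two methyl groups, and C8 bears one hydrogen and a cyclopropyl ring.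

Now read the right-hand side of the drawing. You find a five-membered ring, and two new bonds close it: N4-C6 forms and N2-C8 forms. Notice how the ends pair up: N4, with the methoxymethyl group, goes to C6, the carbon with the two methyl groups, and N2 goes to C8, the carbon with the cyclopropyl ring. The new ring runs N4, N3, N2, C8, C6 and back to N4. Two of the old bonds change as well: C6-C8 drops to a single bond, and N4-N3 drops to a single bond.

That is what the drawing tells you. For the path itself you need the calculation. Unless something else is named, an energy here is an electronic energy at B3LYP-D3(BJ)/def2-SVP in the gas phase and a barrier is counted from the complex of the two partners. By bond order is meant the Wiberg bond order in the IAO basis, by charge the IAO charge. The path runs in one stage.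

Look at the atom pairs N4 with C6 and N2 with C8. The point at 3% of the stretch of the path in which the bonds change has an electronic energy at B3LYP-D3(BJ)/def2-SVP in the gas phase of 13.2 kcal/mol above the complex of the two partners, with 2.53 Å for N4-C6 (bond order 0.05), 2.57 Å for N2-C8 (0.06).

Where does the transition state lie? The transition state comes at 40% of the stretch of the path in which the bonds change. How high does it stand? You get a barrier that comes to 20.6 kcal/mol above the complex of the two partners, in electronic energy at B3LYP-D3(BJ)/def2-SVP in the gas phase. Beside that stands a barrier that comes to 25.3 kcal/mol above the complex of the two partners, in electronic energy at ωB97M-V/def2-TZVP//B3LYP-D3(BJ)/def2-SVP in the gas phase. How far have the bond changes come there? Judged by how far the bond changes have come at the transition state, 32% on average (under 40% early, over 60% late), the transition state is early; the per cent of the stretch says where it lies on the way, which is another measure.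

Now keep your eye on N4-C6 and N2-C8. How long are they at the close of the stretch? The point at 100% of the stretch of the path in which the bonds change has an electronic energy at B3LYP-D3(BJ)/def2-SVP in the gas phase of 13.9 kcal/mol below the complex of the two partners, with 1.61 Å for N4-C6 (bond order 0.87), 1.55 Å for N2-C8 (0.94). The path goes on beyond the point at 100% of that stretch: the energy there is still 9.4 kcal/mol above the minimum at the product end of the path. The step has a reaction energy that comes to -23.3 kcal/mol between the minima at the two ends of the path, in electronic energy at B3LYP-D3(BJ)/def2-SVP in the gas phase.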